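Step notes: a chlorine on one carbonyl carbon and a para-fluorophenyl ring on the other are the groups next to the reacting atoms in `Cl[C:3]([CH:7]=[C:9]=[O:4])=[O:6].Fc1ccc([CH:2]=[O:10])cc1>>Fc1ccc([C@H:2]2[O:6][C:3](Cl)=[CH:7][C:9](=[O:4])[O:10]2)cc1`. The step drawn here, read from left to right, is a [4+2] cycloaddition of an alpha-oxoketene with a carbonyl compound to a 1,3-dioxin-4-one.

One molecule on the left is `[O:4]=[C:9]=[CH:7][C:3](=[O:6])Cl`. In it, C3 carries the chlorine and a double bond to O6, and a single bond joins it to C7. C7 has one hydrogen and a double bond to C9, and C9 has a double bond to O4: that is the ketene end. The other molecule on the left is `[O:10]=[CH:2]c1ccc(F)cc1`. Here C2 is the aldehyde carbon, with one hydrogen, a double bond to O10 and the aromatic ring, which has its fluorine para to C2.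

The right side is a single molecule, `[O:4]=[C:9]1[CH:7]=[C:3](Cl)[O:6][C@H:2](c2ccc(F)cc2)[O:10]1`, with one new ring of six atoms, running C2, O6, C3, C7, C9, O10. Two bonds form: O6-C2 and C9-O10. Each joins an oxygen of one molecule to a carbon of the other. No bond is gone outright. O6-C3 drops to a single bond, C7-C9 drops to a single bond, and C2-O10 drops to a single bond, while C3-C7 rises to a double bond.

In the product, C2 is a stereocentre, drawn with a definite configuration, and it bears the hydrogen and the aromatic ring between its two ring oxygens. C3 is now an alkene carbon bearing chlorine and O6. C9 is a carbonyl carbon with O4 as its carbonyl oxygen and O10 as its single-bonded neighbour.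

The geometries come from B3LYP-D3(BJ)/def2-SVP and stay the same at both levels; the comparison is of electronic energies in the gas phase; a reaction energy is the difference between the separate, relaxed molecules of the two sides. From B3LYP-D3(BJ)/def2-SVP to B3LYP-D3(BJ)/def2-TZVP this step's reaction energy goes from -15.5 kcal/mol to -9.4 kcal/mol; the shift is +6.1 kcal/mol. Within the class, over 473 counted steps, the same change of level shifts the reaction energy by +7.6 kcal/mol in the median, by +6.4 kcal/mol to +9.2 kcal/mol in eight of ten; this step, one of those counted, lies under that span. For a further step of this class, add 7.6 kcal/mol to its reaction energy at B3LYP-D3(BJ)/def2-SVP to estimate the one at B3LYP-D3(BJ)/def2-TZVP, usually to within 1.6 kcal/mol, that span's farthest reach from its median; the margin tells how well the one level can stand in for the other in this class, not how accurate either is. For this step the rule yields -15.5 kcal/mol plus 7.6 kcal/mol, that is -7.9 kcal/mol; the calculation at B3LYP-D3(BJ)/def2-TZVP has -9.4 kcal/mol, 1.5 kcal/mol away, inside the margin; a step beyond the span's end nearer the median can still lie inside the margin, which is the span's longer side.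

How often such an estimate holds was counted on some computed cases of the class; for further cases it may hold less often.

On the same geometries the more reliable ωB97M-V/def2-TZVP gives this step a reaction energy of -17.3 kcal/mol.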